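`C/[CH:9]=[CH:1]/CO.Fc1c(F)c(F)c([C:8](=[O:6])[O:5][OH:4])c(F)c1F>>C[C@H:9]1[C@H:1](CO)[O:4]1.Fc1c(F)c(F)c([C:8]([OH:6])=[O:5])c(F)c1F`

`C/[CH:9]=[CH:1]/C.Fc1c(F)c(F)c([C:8](=[O:6])[O:5][OH:4])c(F)c1F>>C[C@@H:9]1[C@@H:1](C)[O:4]1.Fc1c(F)c(F)c([C:8]([OH:6])=[O:5])c(F)c1F`

The pair shown is made of two reactions of a single class: from left to right as drawn, an epoxidation of an alkene by a peracid (the Prilezhaev reaction) each time.

The two reactions have the same peracid on the left-hand side: a pentafluorophenyl ring bears C8, which carries O6 as its carbonyl oxygen and O5 by a single bond, and O5 is joined to O4, which carries H4. Beside this peracid, each member has an alkene with the double bond C9-C1, and C9 bears a methyl group. The right-hand side of each reaction consists of an epoxide and pentafluorobenzoic acid. The three-membered ring of the epoxide is made up of C9, C1 and O4. In the acid, the former H4 is bonded to O6, and O5 is the carbonyl oxygen on C8.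

In both members, the right-hand side has three bonds that the left-hand side lacks: C9-O4 and C1-O4, which close the ring, and H4-O6. Two bonds are gone: O4-H4 and O4-O5. C9-C1 drops to a single bond. O5-C8 rises to a double bond, and C8-O6 drops to a single bond.

The one group that is changed is on C1, an atom whose bonds change: hydroxymethyl in the hydroxymethyl member, methyl in the methyl member. On the left-hand side it is attached to an alkene carbon, and on the right-hand side to a ring carbon of the epoxide. The hydroxyl oxygen of the hydroxymethyl group is separated from C1 by the group's methylene carbon.

The same structures, those optimised in the gas phase, are used in both media; the four reaction energies are electronic energies, computed at B3LYP-D3(BJ)/def2-SVP; reaction energies are ranked with their signs, the more negative being the lower, and not ranked at 1.0 kcal/mol or less apart; one definition serves both members: right-hand side less left-hand side, taken between the separate, relaxed molecules of the two sides.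

Taken in the gas phase, the reaction energy is -54.2 kcal/mol in the hydroxymethyl member's case and -51.8 kcal/mol in the methyl member's; the difference comes to 2.4 kcal/mol, and the lower value belongs to the hydroxymethyl member.

The hydroxymethyl member has a reaction energy of -56.2 kcal/mol in a conductor-like polarizable continuum model of acetonitrile, the methyl member one of -55.3 kcal/mol; neither is named as the lower, since 0.9 kcal/mol is too close to call.

The difference, the methyl member's reaction energy less the hydroxymethyl member's, is itself a reaction energy: that of a formal exchange, the methyl member's reaction run forwards and the hydroxymethyl member's run backwards.

Between the gas phase and the conductor-like model of acetonitrile the shifts in reaction energy are -2.0 kcal/mol for the hydroxymethyl member, -3.5 kcal/mol for the methyl member; the difference between the two changes by 1.5 kcal/mol, from +2.4 kcal/mol to +0.9 kcal/mol.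

For 570 pairs from 412 reactions of the class, signs aside, the median is 2.7 kcal/mol for a reaction energy's shift and 0.3 kcal/mol for a difference's change, and 0.8 kcal/mol bounds the change in eight pairs out of ten; 314 pairs can be ranked in the gas phase, and in the conductor-like model of acetonitrile the ranking is unchanged in 288, reversed in none and lost, as too close, in 26; this pair is part of that count.

Given a further pair from this class, take the difference in the conductor-like model of acetonitrile to be its value in the gas phase: within 0.8 kcal/mol of that value eight times out of ten; of the 314 ranked pairs the ranking survives in 288; for a single reaction energy the median shift is 2.7 kcal/mol, two times the difference's 0.3 kcal/mol or more; the counts compare one setting with the other and give no verdict on the continuum model.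

In this pair the difference changes by 1.5 kcal/mol, outside the rule's 0.8 kcal/mol; in the gas phase the lower reaction energy belongs to the hydroxymethyl member; in the conductor-like model of acetonitrile the call is too close.

How often such an estimate holds was counted on some computed cases of the class; for further cases it may hold less often.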